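`CN(C)C(=O)c1ccccc1-[c:2]1[n:7][n:9][n:8](C)[n:1]1`

Two bonds have to break here, C2-N7 and N8-N9, and C2-N1 and N9-N7 have to end up drawn as triple bonds: `CN(C)C(=O)c1ccccc1-[c:2]1[n:7][n:9][n:8](C)[n:1]1>>CN(C)C(=O)c1ccccc1[C:2]#[N+:1][N-:8]C.[N:7]#[N:9]`. The step drawn here, read from left to right, is a loss of dinitrogen from a 2,5-disubstituted tetrazole to a nitrile imine. The reactant, `CN(C)C(=O)c1ccccc1-[c:2]1[n:7][n:9][n:8](C)[n:1]1`, is a benzene ring with two groups on neighbouring ring carbons. One is a dimethylamide group, attached to the benzene ring through its carbonyl carbon, with two methyl groups on its nitrogen. The other is the tetrazole, attached to the benzene ring through C2. Going round the labelled ring from that carbon gives C2, N7, N9, N8, N1 and back to C2: five ring atoms, one carbon and four nitrogens. C2 carries the aryl group and N8 carries a methyl group, while N7, N9 and N1 carry no substituent. C2 and N8 are not neighbours in the ring: N1 stands between them on one side, the pair N7 and N9 on the other. Breaking C2-N7 and N8-N9 cuts the ring on both sides of that pair, which leaves as `[N:7]#[N:9]`, with N9 and N7 joined by a triple bond. The chain of C2, N1 and N8 stays on the aryl group as `C[N-:8][N+:1]#[C:2]c1ccccc1C(=O)N(C)C`. New in this molecule are the triple bond between C2 and N1, a formal positive charge on N1, and a formal negative charge on N8, which keeps its methyl group. The benzene ring and the dimethylamide group are drawn the same on both sides of the arrow. In this class one molecule passes through the saddle point; level, geometries and harmonic frequencies: B3LYP-D3(BJ)/def2-SVP, gas phase; both barriers count from the reactant at its lowest located minimum. The energy that vibrations keep at absolute zero, the zero-point energy, differs between starting point and saddle point: that difference is added. This reaction's barrier: 41.9 kcal/mol in electronic energy, 38.4 kcal/mol with zero-point energy; the correction is -3.5 kcal/mol. Four in five of 197 counted reactions of the class show a correction from -3.9 kcal/mol to -3.6 kcal/mol, median -3.7 kcal/mol. Among these reactions a correction of -3.7 kcal/mol brought the electronic barrier to the one with zero-point energy, within a margin of 0.2 kcal/mol, in at least four cases in five. Here: 38.2 kcal/mol with the median correction, 38.4 kcal/mol by the calculation: 0.2 kcal/mol apart, inside the margin.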